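`C[C:3](=[O:2])[CH2:9][B:5](Cl)Cl`

Bonds to make and break here: B5-O2 forms and B5-C9 breaks, in `C[C:3](=[O:2])[CH2:9][B:5](Cl)Cl>>C[C:3]([O:2][B:5](Cl)Cl)=[CH2:9]`. The step drawn here, read from left to right, is a 1,3-shift of boron from carbon to oxygen in an alpha-boryl ketone.

Start with the left side, `C[C:3](=[O:2])[CH2:9][B:5](Cl)Cl`. There is no ring and no formal charge anywhere in it, and it has seven heavy atoms: three carbons, one oxygen, one boron, two chlorines. C3 is the carbonyl carbon. It carries O2 through a double bond, and a methyl group and C9 through single bonds. O2 has no other neighbour. C9 is a methylene carbon with two hydrogens, and it links C3 to B5. B5 carries C9 and two chlorines, three neighbours in all, and no fourth group is drawn on it. Walking along the chain from oxygen gives O2, C3, C9, B5, so O2 and B5 stand three bonds apart in the reactant.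

Those four atoms hold every change in the step. The methyl group, the two chlorines and the two hydrogens on C9 keep their places as drawn. Besides the two bonds named at the start, two bonds change their order: C9-C3 rises to a double bond, and C3-O2 drops to a single bond.

The right side, `[CH2:9]=[C:3](C)[O:2][B:5](Cl)Cl`, is an isomer of the left side, with the same atoms and the same five hydrogens. New in it are the B5-O2 bond and the double bond between C9 and C3. C9 is now a methylene end with no boron on it, C3 bears the methyl group and O2, O2 links C3 to B5, and B5 bears O2 and its two chlorines.

Both barriers count from the reactant at its lowest located minimum, at B3LYP-D3(BJ)/def2-SVP in the gas phase, with geometries and harmonic frequencies of that level; in this class one molecule passes through the saddle point. Zero-point energy is what a molecule's vibrations keep at absolute zero; a barrier takes in its change from starting point to saddle point. This reaction's barrier: 13.3 kcal/mol in electronic energy, 12.4 kcal/mol with zero-point energy; the correction is -0.9 kcal/mol. 59 reactions of the class are counted: their median correction is -0.8 kcal/mol, and four of five run from -2.0 kcal/mol to -0.1 kcal/mol. Among these reactions a correction of -0.8 kcal/mol brought the electronic barrier to the one with zero-point energy, within a margin of 1.2 kcal/mol, in at least four cases in five. What the median correction gives here, 12.5 kcal/mol, misses the computed 12.4 kcal/mol by 0.1 kcal/mol: inside the margin.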